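Question: for the migration of the dihydroxymethyl carbon in `[H]/N=[C:6](/[C:4](N)=[CH:2]\C)[CH:8](O)O>>C[CH:2]([C:4](N)=[C:6]=N)[CH:8](O)O`, what would somebody forecast from the structures alone, and what does the calculation give for the geometry and the barrier of the transition state?

The forecaster could see the two drawn structures, the list of bonds that change, the method and the medium. It could see no energy, no length and no bond order. In the reactant `[H]/N=[C:6](/[C:4](N)=[CH:2]\C)[CH:8](O)O` the carbon C8 bears two hydroxyl groups and is attached to the imine carbon C6. C6 is joined to C4, which carries the amino group, and C4 is double-bonded to C2, which carries a methyl group. In the product `C[CH:2]([C:4](N)=[C:6]=N)[CH:8](O)O` C8 stands on C2. So C8-C6 breaks and C8-C2 forms. In the drawn structures C6-C4 rises to a double bond and C4-C2 drops to a single bond. The reacting atoms C8, C6, C4 and C2 form a ring of four atoms at the transition state.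

The forecaster reasoned that a thermal shift of a carbon group across three atoms is intrinsically difficult, and that C8 would be only weakly attached to both ends at the saddle point. It thought that the two hydroxyl groups on C8 should stabilise an odd electron or a partial positive charge there. It reasoned that the framework with its two nitrogen atoms could spread an odd electron or a negative charge. The forecaster concluded that these two effects would bring the barrier below that of a plain alkyl shift, but that the barrier should stay high. For the geometry the forecaster pictured C8 over the middle of the three-carbon unit, with both partial bonds expected to be long. It assumed that the cumulated product would cost energy, and it inferred that the transition state should therefore be late. The forming bond was accordingly expected to be somewhat shorter than the breaking one.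

Now the computed geometry. The bond to be broken starts with C8-C6 measuring 1.53 Å at the reactant end of the path, and the new bond ends with C8-C2 measuring 1.53 Å at the product end of the path. The optimised saddle point has C8-C2 measuring 2.32 Å at the transition state. On this forming bond, the forecast of 2.15 Å for C8-C2 came out 0.17 Å too short. For the other contact of the migrating carbon the same structure shows C8-C6 measuring 2.20 Å. The forecast of 2.25 Å for C8-C6 came out 0.05 Å too long, which counts as a hit. Set side by side, C8-C6 at the transition state, 2.20 Å, is shorter than C8-C2, 2.32 Å. The forecast that the forming bond would be the shorter of the two does not hold. The structure is a true saddle point with a single imaginary frequency of 720i cm-1. Within that mode C8-C6 makes up 76% of the stretching of the two forming and breaking bonds in the imaginary mode, and C8-C2 makes up 24% of the stretching of the two forming and breaking bonds in the imaginary mode.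

The next question is how far the bonds have come. A word on the quantities used: the bond orders are of Wiberg's kind, in the IAO basis and the charges are IAO charges, at B3LYP-D3(BJ)/def2-SVP. The migrating carbon keeps a C8-C6 bond order of 0.38 at the transition state and has a C8-C2 bond order of 0.35. The framework shows a C6-C4 bond order of 1.38 and a C4-C2 bond order of 1.27. In terms of progress, C8-C6 has made 60% of its change in bond order, and C8-C2 has made 36% of its change in bond order. Averaged, the two forming and breaking bonds have made 48% of their change in bond order on average. The analysis also returns a synchronicity of 0.75 at the transition state, and along the path the bonds change in one stage. As to where the saddle point lies on the path, the blind forecast that the transition state would be late does not hold: the transition state is central.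

The charges can be followed atom by atom. The migrating carbon carries 0.25 e on C8 at the reactant end of the path and 0.19 e on C8 at the transition state. The carbon that it leaves has 0.13 e on C6 at the reactant end of the path and 0.07 e on C6 at the transition state. The carbon that receives it has -0.20 e on C2 at the reactant end of the path and -0.10 e on C2 at the transition state.

Finally the energies, for which a convention is needed: what follows is electronic energy at ωB97M-V/def2-TZVP on geometries from B3LYP-D3(BJ)/def2-SVP in the gas phase wherever nothing else is named, with each barrier counted from the minimum at the reactant end of the path. Between the two ends the calculation finds a reaction energy in electronic energy between the minima at the two ends of the path at ωB97M-V/def2-TZVP//B3LYP-D3(BJ)/def2-SVP in the gas phase that comes to 12.1 kcal/mol. The passage over the four-membered arrangement requires a barrier in electronic energy above the minimum at the reactant end of the path at ωB97M-V/def2-TZVP//B3LYP-D3(BJ)/def2-SVP in the gas phase that comes to 94.3 kcal/mol. Against this number, the blind forecast of 41.0 kcal/mol for the barrier in electronic energy above the minimum at the reactant end of the path at ωB97M-V/def2-TZVP//B3LYP-D3(BJ)/def2-SVP in the gas phase came out 53.3 kcal/mol too low.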